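Cyano member: `N#C[S@:5]([S:1][CH3:9])=[O:2]>>[CH2:9]=[S:1].N#C[S:5][OH:2]`

Cyanomethyl member: `N#CC[S@:5]([S:1][CH3:9])=[O:2]>>[CH2:9]=[S:1].N#CC[S:5][OH:2]`

Taken from left to right as drawn, each of the two reactions is a syn elimination of a thiosulfinate over five centres, giving a thiocarbonyl compound and a sulfenic acid.

Same in both: the left-hand side is a single molecule, with S5 bonded to O2 and to S1, and S1 bonded to the methyl carbon C9, which carries H9. The right-hand side is two molecules: the thiocarbonyl compound of C9 and S1, and the sulfenic acid of S5 and O2, with the former H9 on O2. New on the right-hand side is the H9-O2 bond; H9-C9 and S1-S5 are lost. C9-S1 rises to a double bond and S5-O2 drops to a single bond. The one group changed is the one on S5: a cyano group in the cyano member, a cyanomethyl group in the cyanomethyl member. It sits directly on S5, an atom whose bonds change, on both sides. In the cyanomethyl member a methylene carbon is the atom bonded to S5, and the cyano end lies one carbon further off.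

One definition serves both members: right-hand side less left-hand side, taken between the separate, relaxed molecules of the two sides; what is compared throughout is the electronic reaction energy at B3LYP-D3(BJ)/def2-SVP; reaction energies are ranked with their signs, the more negative being the lower, and not ranked at 1.0 kcal/mol or less apart; reactants and products keep their gas-phase structures, and the solvent model is applied to these in a single-point calculation.

In the gas phase the cyano member shows a reaction energy of 10.8 kcal/mol, the cyanomethyl member one of 19.6 kcal/mol; the cyano member's reaction energy is the lower of the two, by 8.8 kcal/mol.

In a conductor-like polarizable continuum model of toluene, 9.0 kcal/mol is computed as the reaction energy of the cyano member, 18.6 kcal/mol as that of the cyanomethyl member; the two differ by 9.6 kcal/mol, with the cyano member the lower.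

The difference, the cyanomethyl member's reaction energy less the cyano member's, is itself a reaction energy: that of a formal exchange, the cyanomethyl member's reaction run forwards and the cyano member's run backwards.

As the medium changes, the cyano member's reaction energy shifts by -1.8 kcal/mol, the cyanomethyl member's by -1.0 kcal/mol; that takes the difference from +8.8 kcal/mol to +9.6 kcal/mol: a change of 0.8 kcal/mol.

The count for this class covers 82 pairs built from 64 reactions: the median shift of a reaction energy is 1.2 kcal/mol in size, the median change of a difference 0.2 kcal/mol; eight in ten differences change by 0.6 kcal/mol or less; 65 pairs can be ranked in the gas phase, and in the conductor-like model of toluene the ranking is unchanged in 62, reversed in none and lost, as too close, in 3; this pair was itself counted for the class.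

For one more pair from the class, estimate the difference in the conductor-like model of toluene by the one in the gas phase; eight times out of ten the two lie within 0.6 kcal/mol; of the 65 ranked pairs the ranking survives in 62; single reaction energies are shifted at least twice as much, 1.2 kcal/mol against 0.2 kcal/mol in the median; the 0.6 kcal/mol reflects how the differences scatter, not how accurate the continuum model is.

For this pair the rule is off by 0.8 kcal/mol, a miss outside the 0.6 kcal/mol that covers eight pairs in ten; the ranking is the same both times: the cyano member lies lower in the gas phase and in the conductor-like model of toluene.

How often such an estimate holds was counted on some computed cases of the class; for further cases it may hold less often.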